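The step as drawn is `[N:5](CC(=O)N)(Cc1ccc(OCc2cccc(c2)Cl)cc1)C.[CH3:3][Cl:2]>>c1c(ccc(c1)C[N+:5](C)(CC(=O)N)[CH3:3])OCc1cccc(Cl)c1.[Cl-:2]`. On the left, N5 bears three carbon groups: a methyl group, a methylene carrying the amide group, and a benzyl methylene whose ring holds the ether link to a chlorophenyl ring. C3 bears three hydrogens and Cl2. The chlorine on the outer ring stands outside the bonds that change.

Which bonds have to change? Two do: N5-C3 forms and C3-Cl2 breaks. On the right, N5 bears four carbon groups and a formal positive charge, and Cl2 stands alone as chloride. The change drawn is an SN2 attack on an alkyl halide by a tertiary amine.

What lengths do these two bonds have on the two sides? The outer pictures give a C3-Cl2 separation of 1.78 Å at the reactant end, and N5-C3 at 1.50 Å at the path's end.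

What does the picture between them look like? The optimised saddle point has N5-C3 measuring 1.95 Å and C3-Cl2 at 2.33 Å at the saddle.

Lengths alone leave open how much of each bond is present there. For that question, charges and Wiberg bond orders are those of GFN2-xTB. The same structure shows N5-C3 with a bond order of 0.42 at the saddle and C3-Cl2 with a bond order of 0.49.

Which of the two reactants gives charge, and which receives it? The substrate has given up charge at the transition state, and the chloromethane has taken up charge at the saddle point.

One question remains: what is the barrier? The origin of energies and geometries is a neural network potential, OrbMol v2. For the energy: the measure is gas-phase electronic energy, from the isolated molecules, unless noted. The calculation gives this step a 29.4 kcal/mol barrier. The path was traced from a single starting conformer. The potential approximates ωB97M-V/def2-TZVPD.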